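`CC(C)/[CH:1]=[S+:7]/[O-:9].COC[C:6](C)=[CH2:3]>>COC[C@:6]1(C)[C@H:1](C(C)C)[S:7][O:9][CH2:3]1`

`CC(C)/[CH:1]=[S+:7]/[O-:9].C[C:6](C1CC1)=[CH2:3]>>CC(C)[C@H:1]1[S:7][O:9][CH2:3][C@@:6]1(C)C1CC1`

Each of the two reactions drawn here, read from left to right, is a 1,3-dipolar cycloaddition of a sulfine (a thiocarbonyl oxide) to an alkene.

A single group changes between the two drawings, and it sits directly on C6, an alkene carbon that gains a bond in the reaction: the methoxymethyl member has a methoxymethyl group there, the cyclopropyl member a cyclopropyl ring. In the methoxymethyl member the chain is attached to C6 through its methylene carbon, with the ether oxygen next along the chain; in the cyclopropyl member a ring carbon is bonded straight to C6. Everything else is shared. The sulfine is the same molecule in both: C1 carries an isopropyl group and a hydrogen and is double-bonded to S7, which bears the formal positive charge, and S7 is bonded to O9, which bears the formal negative charge. Each alkene has a methylene end, C3, double-bonded to C6, and C6 also carries a methyl group.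

Two bonds form in both reactions: C1-C6 and O9-C3. C1-S7 drops to a single bond, and C6-C3 drops to a single bond. Each product is a saturated ring of five atoms, C1, S7, O9, C3 and C6, with sulfur and oxygen bonded to each other and no formal charges. C6 now has four carbon neighbours, and C1 keeps its isopropyl group.

Both levels use one set of geometries, optimised at B3LYP-D3(BJ)/def2-SVP; the barriers are given in electronic energy, in the gas phase; both members' barriers are counted from the separated molecules; at 1.0 kcal/mol or less a gap counts as too close to call.

The barriers at M06-2X/def2-TZVP are 21.6 kcal/mol for the methoxymethyl member and 22.8 kcal/mol for the cyclopropyl member: the methoxymethyl member has the lower barrier, by 1.2 kcal/mol.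

At ωB97M-V/def2-TZVP the barrier is 21.8 kcal/mol for the methoxymethyl member and 23.3 kcal/mol for the cyclopropyl member: the two lie 1.5 kcal/mol apart, and the methoxymethyl member has the lower barrier.

Between M06-2X/def2-TZVP and ωB97M-V/def2-TZVP the two barriers move by +0.2 kcal/mol (the methoxymethyl member) and +0.5 kcal/mol (the cyclopropyl member); taken as the cyclopropyl member's barrier less the methoxymethyl member's, the gap is +1.2 kcal/mol at M06-2X/def2-TZVP and +1.5 kcal/mol at ωB97M-V/def2-TZVP, a move of 0.3 kcal/mol.

Among 481 counted pairs that 378 reactions of the class form, the sizes of the moves have these medians: 0.3 kcal/mol for a barrier, 0.2 kcal/mol for a gap; for eight of ten gaps the move is 0.4 kcal/mol or less; of the 337 pairs whose gap is called at M06-2X/def2-TZVP, the order at ωB97M-V/def2-TZVP is the same in 320, the reverse in none and too close to call in 17; this pair is among those counted.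

With a further pair of the class in view, the gap at ωB97M-V/def2-TZVP is estimated as the gap at M06-2X/def2-TZVP, plus or minus 0.4 kcal/mol in eight cases of ten; against a gap's 0.2 kcal/mol, a barrier's own median move is 0.3 kcal/mol: more, but not twice as much; these numbers are on the change of level alone, not on how true either level is.

This pair's own move of the gap, 0.3 kcal/mol, lies within the 0.4 kcal/mol that covers eight cases of ten; and the order stands: the lower barrier is the methoxymethyl member's at M06-2X/def2-TZVP and at ωB97M-V/def2-TZVP.

How often such an estimate holds was counted on some computed cases of the class; for further cases it may hold less often.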